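`C[C:8]([CH3:7])=[CH:5]/[C:6](C)=[N:2]/c1ccc(Cl)cc1>>C[C:8](=[CH2:7])/[CH:5]=[C:6](/C)[NH:2]c1ccc(Cl)cc1`

`CCC/[N:2]=[C:6](\C)[CH:5]=[C:8](C)[CH3:7]>>CCC[NH:2]/[C:6](C)=[CH:5]\[C:8](C)=[CH2:7]`

As drawn, from left to right, either reaction is a [1,5] sigmatropic shift of hydrogen from a methyl group, cis to the imine carbon and facing the lone pair of nitrogen, to the nitrogen of a 1-azadiene, giving a dienamine.

The single change between the two structures is the group on N2: the 4-chlorophenyl member carries a phenyl ring there, with chlorine at the ring position opposite N2, and the propyl member carries an unbranched chain of three carbons. All other atoms are drawn alike in the two reactions. The changed group is bonded directly to an atom that gains a bond in the reaction, and none of the group's own bonds form or break. In each reactant N2 is double-bonded to C6, C6 bears a methyl group and is joined to C5, and C5 is double-bonded to C8, which bears a methyl group and the methyl carbon C7, with H7 among the hydrogens of C7. In both reactions H7-N2 forms and H7-C7 breaks, so H7 passes from C7 to N2. Along the chain, C7-C8 rises to a double bond, C8-C5 drops to a single bond, C5-C6 rises to a double bond and C6-N2 drops to a single bond. Each product is a dienamine in which N2 carries the former H7, its group and C6, and C7 stands as a methylene end.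

No structure is optimised anew in the solvent model: the geometries are the gas-phase ones; electronic energy and the level B3LYP-D3(BJ)/def2-SVP apply to every barrier here; at 1.0 kcal/mol or less a gap counts as too close to call; a barrier means, for both members, the height above the reactant at its lowest located minimum.

In the gas phase the barrier is 24.9 kcal/mol for the 4-chlorophenyl member and 23.6 kcal/mol for the propyl member, a gap of 1.3 kcal/mol with the propyl member as the lower.

The 4-chlorophenyl member comes to a barrier of 25.2 kcal/mol in a conductor-like polarizable continuum model of acetonitrile, the propyl member to one of 23.7 kcal/mol: the two lie 1.5 kcal/mol apart, and the propyl member has the lower barrier.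

The 4-chlorophenyl member's barrier moves by +0.3 kcal/mol from the gas phase to the conductor-like model of acetonitrile, the propyl member's by +0.1 kcal/mol: the gap (the propyl member's barrier less the 4-chlorophenyl member's) goes from -1.3 kcal/mol to -1.5 kcal/mol and so moves by 0.2 kcal/mol.

Across 188 counted pairs of 146 reactions in this class, the same change of medium moves a barrier by 0.5 kcal/mol in the median and a pair's gap by 0.4 kcal/mol, sizes without sign; eight of ten gaps move by 0.9 kcal/mol or less; where the gap is called in the gas phase, in 106 pairs, the order holds in the conductor-like model of acetonitrile in 99, turns in none and is too close to call in 7; this pair is among those counted.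

When a further pair of the class is taken up, what the gap is in the gas phase serves as the estimate in the conductor-like model of acetonitrile, and eight of ten stay within 0.9 kcal/mol of that; against a gap's 0.4 kcal/mol, a barrier's own median move is 0.5 kcal/mol: more, but not twice as much; how true the continuum model is lies outside these numbers.

For this pair the gap's move is 0.2 kcal/mol: within the 0.9 kcal/mol that covers eight cases of ten; and the order stands: the lower barrier is the propyl member's in the gas phase and in the conductor-like model of acetonitrile.

How often such an estimate holds was counted on some computed cases of the class; for further cases it may hold less often.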